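Student: How high is the barrier when `[OH:7][CH:3]1C[NH:8]1` takes up `[N:5]#[N:9]`, and how does the number depend on the level at which it is evaluated?

Tutor: Begin with the ring of reacting atoms at the saddle point. It has six members: H7, O7, C3, N8, N5 and N9. Now read the labelled reaction, `C1[NH:8][CH:3]1[OH:7].[N:5]#[N:9]>>C([NH:8]/[N:5]=[N:9]\[H])[CH:3]=[O:7]`, and walk round that ring. In `C1[NH:8][CH:3]1[OH:7]` the hydroxyl group sits on C3, and C3 is joined to N8 within a small ring of three atoms as drawn. The partner is `[N:5]#[N:9]`, two nitrogen atoms with a triple bond between them. Two bonds form: N8-N5 forms, and N9-H7 forms. Two bonds break: O7-H7 breaks, and N8-C3 breaks, which opens the small ring. C3-O7 rises to a double bond, so C3 ends as the carbon of an aldehyde group. N5-N9 is drawn triple at the start and double in `[H]/N=N\NCC=O`.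

The saddle point and the minima on both sides were optimised at B3LYP-D3(BJ)/def2-SVP; every other level is a single point on those geometries. What does each of these levels give for the barrier? And what separates each from the value at the geometry's own level?

One convention comes before any energy: unless something else is named, an energy here is an electronic energy at B3LYP-D3(BJ)/def2-SVP in the gas phase, and a barrier is counted from the separated molecules.

For this saddle point the calculation gives a 69.0 kcal/mol barrier in electronic energy above the separated molecules at B3LYP-D3(BJ)/def2-SVP in the gas phase. With the next level in line, the same geometries yield a 72.7 kcal/mol barrier in electronic energy above the separated molecules at B3LYP/def2-SVP//B3LYP-D3(BJ)/def2-SVP in the gas phase. The third level returns an 89.5 kcal/mol barrier in electronic energy above the separated molecules at M06-2X/def2-TZVP//B3LYP-D3(BJ)/def2-SVP in the gas phase. From the fourth comes an 85.9 kcal/mol barrier in electronic energy above the separated molecules at ωB97M-V/def2-TZVP//B3LYP-D3(BJ)/def2-SVP in the gas phase.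

Now the shifts, in the same order of levels. To start, going from B3LYP-D3(BJ)/def2-SVP to B3LYP/def2-SVP//B3LYP-D3(BJ)/def2-SVP, in electronic energy in the gas phase, raises the barrier, counted from the separated molecules, by 3.7 kcal/mol. Next, going from B3LYP-D3(BJ)/def2-SVP to M06-2X/def2-TZVP//B3LYP-D3(BJ)/def2-SVP, in electronic energy in the gas phase, raises the barrier, counted from the separated molecules, by 20.5 kcal/mol. Finally, going from B3LYP-D3(BJ)/def2-SVP to ωB97M-V/def2-TZVP//B3LYP-D3(BJ)/def2-SVP, in electronic energy in the gas phase, raises the barrier, counted from the separated molecules, by 16.8 kcal/mol.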